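`C/[CH:5]=[CH:1]/[CH:7]=[CH2:6].O=C1OC[CH:4]=[CH:2]1>>C[C@@H:5]1[CH:1]=[CH:7][CH2:6][C@H:4]2COC(=O)[C@@H:2]12`

`CS(=O)(=O)/[CH:5]=[CH:1]/[CH:7]=[CH2:6].O=C1OC[CH:4]=[CH:2]1>>CS(=O)(=O)[C@H:5]1[CH:1]=[CH:7][CH2:6][C@@H:4]2COC(=O)[C@H:2]12`

Taken from left to right as drawn, the one reaction is a Diels-Alder reaction and so is the other.

One group separates the two structures: the methyl member carries a methyl group on C5, and the methylsulfonyl member carries a methylsulfonyl group there, bonded through its sulfur. On the left-hand side of each reaction stand two molecules. One is an open chain of four carbons, C6, C7, C1 and C5, with double bonds C6-C7 and C1-C5, and C5 is the chain end that bears the group. The other is a five-membered lactone ring whose double bond joins C4 and C2; C2 is bonded to the carbonyl carbon, C4 to the ring's methylene carbon. On the right-hand side of each stands one molecule with two fused rings: the lactone ring and a new six-membered carbon ring made up of C5, C1, C7, C6, C4 and C2. Two bonds form, C6-C4 and C5-C2. C6-C7, C1-C5 and C4-C2 each drop to a single bond, and C7-C1 rises to a double bond. The changed group stands on C5 on both sides, an atom whose bonds change: on the left on a double-bonded chain end, on the right on a ring carbon bonded to C2.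

Lower means more negative or less positive, and a lower member is named only where the two differ by more than 1.0 kcal/mol; what is compared throughout is the reaction energy at B3LYP-D3(BJ)/def2-SVP in the gas phase; structures are not part of the comparison: reactants and products are those of B3LYP-D3(BJ)/def2-SVP, and so are the harmonic frequencies; both reaction energies are defined alike: the difference between the separate, relaxed molecules of the two sides, with the left-hand side subtracted; each free energy is that of ideal gases at 1 atm and 298.15 K; a product that is one molecule has less free motion than the two reactants had, and only the free energy counts that loss of entropy.

The methyl member has a reaction energy of -41.2 kcal/mol in electronic energy, the methylsulfonyl member one of -48.9 kcal/mol: the methylsulfonyl member is lower in reaction energy by 7.7 kcal/mol.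

In free energy, -21.6 kcal/mol is computed as the reaction energy of the methyl member, -29.5 kcal/mol as that of the methylsulfonyl member: the methylsulfonyl member is lower in reaction energy by 7.9 kcal/mol.

The methylsulfonyl member's reaction energy less the methyl member's equals the energy of an exchange on paper, in which the methylsulfonyl member's reaction runs forwards and the methyl member's backwards.

The methyl member's reaction energy shifts by +19.6 kcal/mol between electronic energy and free energy; the methylsulfonyl member's shifts by +19.4 kcal/mol; the difference reads -7.7 kcal/mol in electronic energy and -7.9 kcal/mol in free energy and so changes by 0.2 kcal/mol.

For this class the count runs over 3,577 pairs, which draw on 3,821 reactions: by size, reaction energies shift by 18.9 kcal/mol in the median and differences change by 0.4 kcal/mol; eight in ten differences change by no more than 0.8 kcal/mol; 2,301 pairs can be ranked in electronic energy, and in free energy the ranking is unchanged in 2,071, reversed in none and lost, as too close, in 230; that count includes this pair.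

If a further pair from the class is to be judged, the difference in electronic energy serves as the estimate in free energy, to within 0.8 kcal/mol eight times out of ten; the ranking is kept in 2,071 of 2,301 ranked pairs; one reaction energy alone shifts by 18.9 kcal/mol in the median, at least double the 0.4 kcal/mol of a difference; the 0.8 kcal/mol reflects how the differences scatter, not how accurate the harmonic treatment is.

This pair: a change of 0.2 kcal/mol in the difference, within the 0.8 kcal/mol that covers eight pairs in ten; the methylsulfonyl member stays the lower member, in electronic energy and in free energy.

How often such an estimate holds was counted on some computed cases of the class; for further cases it may hold less often.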